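As drawn, an acetyl group sits on an oxygen at one end of a short carbon chain, and an aryl ketone closes the other end: `C[C:5](=O)[O:4]/[CH:2]=[CH:8]\[C:9](c1cc(F)cc(F)c1)=[O:3]>>C[C:5](=O)[O:3]/[C:9](c1cc(F)cc(F)c1)=[CH:8]\[CH:2]=[O:4]`. As drawn, from left to right, this step is a 1,5-shift of an acyl group between the two oxygens of an enol ester of a 1,3-dicarbonyl compound.

The chain of the reactant runs C2, C8, C9. C2 carries one hydrogen and the ester oxygen O4, and C8 carries one hydrogen. C9 is the ketone carbon: it is doubly bonded to O3 and joined to a phenyl ring with two fluorine atoms, both meta to the ring carbon attached to C9. O4 is bonded to C5, the carbonyl carbon of the acetyl group. C5 also carries a methyl group and its own carbonyl oxygen, and these stay as they are on both sides of the reaction. In the drawing, O4 and C9 stand on the same side of the C2-C8 double bond.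

The O4-C5 bond breaks and the O3-C5 bond forms, which carries the acetyl group from one oxygen to the other. The remaining changes lie in the chain between these two oxygens. C2-O4 rises to a double bond and C8-C2 drops to a single bond. C9-C8 rises to a double bond and O3-C9 drops to a single bond. New in the product are an aldehyde group at C2 and the ester oxygen O3 on C9, which keeps its aryl ring. In the drawing, O3 and C2 stand on the same side of the new C9-C8 double bond.

On geometries from B3LYP-D3(BJ)/def2-SVP throughout: electronic energies in the gas phase, with barriers from the reactant at its lowest located minimum. The barrier of this step: 15.6 kcal/mol at B3LYP/def2-SVP; 13.6 kcal/mol at B3LYP-D3(BJ)/def2-SVP; the move, -2.0 kcal/mol. Among the 208 steps of its class computed alike the median move is -0.1 kcal/mol; between -1.8 kcal/mol and +0.3 kcal/mol lie eight of ten: this step lies under the lower end of that span. The class's median move, -0.1 kcal/mol, is small: what counts on a next step of this class computed alike is the allowance: the barrier at B3LYP/def2-SVP with the median added came within 1.7 kcal/mol of the barrier at B3LYP-D3(BJ)/def2-SVP in eight of ten or more of these steps. This step's own sum, 15.5 kcal/mol, misses its barrier at B3LYP-D3(BJ)/def2-SVP by 1.9 kcal/mol: more than the allowance; without the median added the miss is 2.0 kcal/mol; this step is one of the 208 steps counted.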